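The ring in which the bonds change is the five-membered ring on the right of this equation: `CC(=O)[CH:2]=[N+:4]=[N-:6].CCC[C:8]#[N:9]>>CCC[C:8]1=[N:9][N:6]=[N:4][C@H:2]1C(C)=O`. As drawn, from left to right, this step is a 1,3-dipolar cycloaddition of a diazo compound to a cyano group.

On the left stand two separate molecules. The diazo compound `CC(=O)[CH:2]=[N+:4]=[N-:6]` is a ketone whose acetyl group sits on C2, a carbon that also carries one hydrogen; C2 is doubly bonded to N4, which bears a formal positive charge, and N4 is doubly bonded to the terminal N6, which bears a formal negative charge. The second molecule, `CCC[C:8]#[N:9]`, is butanenitrile: its cyano carbon C8 carries a propyl chain and is triply bonded to N9. On the right stands one molecule, `CCC[C:8]1=[N:9][N:6]=[N:4][C@H:2]1C(C)=O`, a triazole with C2, N4, N6, N9 and C8 as its ring atoms and no formal charges. Two bonds are new: C2-C8 joins the two carbons, and N6-N9 joins the two nitrogen ends. No bond is gone outright. C2-N4 drops to a single bond, and C8-N9, triple on the left, is a double bond on the right. C2 is now a saturated ring carbon and a stereocentre, drawn as one configuration.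

Geometries, harmonic frequencies and energies are all computed at B3LYP-D3(BJ)/def2-SVP in the gas phase; the class is one in which two molecules become one; both reaction energies are differences between the separate, relaxed molecules of the two sides, product side less reactant side; 298.15 K, every species an ideal gas at 1 atm. A correction of +16.4 kcal/mol leads from this step's reaction energy of -3.7 kcal/mol in electronic energy to 12.7 kcal/mol in free energy. By itself the entropy term is +14.1 kcal/mol: of two molecules' translation and rotation only one molecule's is left in the product; the rest of the correction, +2.3 kcal/mol, is zero-point energy and thermal enthalpy. Over all 22,021 computed steps in which two molecules become one, whatever their class, none larger than 28 non-hydrogen atoms, the correction has a median of +18.1 kcal/mol, and four in five lie between +16.1 kcal/mol and +19.7 kcal/mol; so a step of no known class is estimated by its electronic reaction energy plus 18.1 kcal/mol, with 2.0 kcal/mol as the margin. The margin is too narrow for some kinds of joining, though, whose correction is only about 15 kcal/mol. Within the class, over 63 counted steps, the correction has its median at +17.2 kcal/mol; +15.9 kcal/mol to +17.8 kcal/mol holds four of five; the step told here stands inside that range. The reaction energy in free energy of a further step of this class is estimated by its electronic reaction energy plus 17.2 kcal/mol, the margin being 1.3 kcal/mol (how far that range reaches from its median); neither margin says how accurate a reaction energy is at this level: each measures the spread of the correction. This step by the coarser rule: 14.4 kcal/mol, against 12.7 kcal/mol from the calculation, a gap of 1.7 kcal/mol, inside that rule's margin of 2.0 kcal/mol. By the class's median, -3.7 kcal/mol plus 17.2 kcal/mol, the estimate for this step is 13.5 kcal/mol: a gap of 0.8 kcal/mol to the computed 12.7 kcal/mol, inside the class's margin of 1.3 kcal/mol; the nearer estimate is the class's.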